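In the step `C[Si](C)(C)Oc1cc[c:9]([N+:6]#[C-:7])cc1>>C[Si](C)(C)Oc1cc[c:9]([C:7]#[N:6])cc1`, the reacting atoms are C9, N6 and C7, and the group on C9 is the isocyanide unit itself: N6 is the atom attached to the ring, and C7 is the outer atom, bonded to N6 alone. As drawn, from left to right, this step is a rearrangement of an isocyanide to a nitrile. The reactant is a benzene ring with two substituents on opposite ring positions. One is the isocyanide group at C9; the other is an oxygen atom that links the ring to a silicon atom carrying three methyl groups, which makes the molecule a trimethylsilyl ether. In the drawing, N6 bears a formal positive charge and C7 a formal negative charge. C9 is a ring carbon with no hydrogen of its own, and each of its two ring neighbours carries one hydrogen. The product is a benzonitrile: C9 carries a cyano group, with C7 as the atom attached to the ring and N6 as the outer atom, bonded to C7 alone, and its drawing has no formal charges. C9-C7 forms as the new bond and C9-N6 breaks. The energies are electronic, in the gas phase; both levels are run on one set of geometries, from B3LYP-D3(BJ)/def2-SVP; reaction energies are differences between the reactant and the product, each at its lowest located minimum. For this step the calculation gives a reaction energy of -20.1 kcal/mol at B3LYP-D3(BJ)/def2-SVP and of -20.7 kcal/mol at ωB97M-V/def2-TZVP, a shift of -0.6 kcal/mol. For this class (192 counted steps), the median shift is -0.5 kcal/mol, with eight of ten between -0.6 kcal/mol and -0.3 kcal/mol; among those counted, this step lies at the lower end of that span. On a further step of the class, the estimate of the reaction energy at ωB97M-V/def2-TZVP is the value at B3LYP-D3(BJ)/def2-SVP less 0.5 kcal/mol, usually to within 0.2 kcal/mol (how far that span reaches from its median); that margin is on the change of level alone. On this step: -20.1 kcal/mol less 0.5 kcal/mol gives -20.6 kcal/mol, against -20.7 kcal/mol at ωB97M-V/def2-TZVP, a gap of 0.1 kcal/mol, inside the margin.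

How often such an estimate holds was counted on some computed cases of the class; for further cases it may hold less often.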